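`[H]/N=[CH:4]/C.C[C:9](C)=[NH:8]`

Two imines, one product. The forecaster pictured a four-membered arrangement of C4, H4, C9 and N8. I want to retell that reasoning before I look at any number.

I read the structures for myself. One reactant is `[H]/N=[CH:4]/C`, the other is `C[C:9](C)=[NH:8]`, and the single product is `[H]/N=[C:4](/C)[NH:8][CH:9](C)C`. In the reactant H4 sits on C4. In the product the former H4 sits on C9. So C4-H4 breaks and C9-H4 forms. N8-C4 is a new bond. C9-N8 drops to a single bond. The reacting atoms make a ring of four. That much is bookkeeping.

Now the forecast. The forecaster reasoned that N8 would attack C4 as a nucleophile while H4 would leave C4 as a hydride-like unit. It thought that the methyl groups would matter only weakly. The forecaster argued that the geometric cost of doing both things in so small a ring should keep the barrier up, even for a reaction that it expected to release energy. For H4 it expected a bridging position close to symmetric between the two carbons. The forecaster reasoned that the energy release should pull the saddle point slightly toward the reactants, so that the breaking bond should be the shorter of the two bonds to H4. The guessed position of the transition state was central.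

I commit to geometry before energy. At the saddle point the calculation gives C9-H4 at 1.47 Å and N8-C4 at 1.86 Å and C4-H4 at 1.30 Å at the transition state.

Next I ask how much bonding sits in those contacts. A word on terms: by bond order is meant the Wiberg bond order in the IAO basis, by charge the IAO charge, at B3LYP-D3(BJ)/def2-SVP on the data set's geometries. The calculation gives a bond order of 0.49 for C4-H4 at the transition state and a bond order of 0.33 for C9-H4. For the new bond to nitrogen it gives a bond order of 0.48 for N8-C4, and for the former double bond a bond order of 1.18 for C9-N8. On the three bonds as a group: the three forming and breaking bonds have made 41% of their change in bond order on average.

What about charge on the hydrogen? The calculation gives H4 with a charge of 0.06 e. Its two carbon neighbours come out as C4 with a charge of 0.23 e and C9 with a charge of 0.24 e.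

Now I need energies. The convention: barriers are counted from the separate reactants, each as the data set optimised it on its own; unless something else is named they are given in electronic energy, in the gas phase, at B3LYP-D3/TZVP. The energies are the RGD1 data set's own, at B3LYP-D3/TZVP; the set assigned the saddle point to this reaction with a trained classifier and reports no path followed from it at a DFT level; bond orders and charges are ours, at B3LYP-D3(BJ)/def2-SVP on the data set's geometries.

How high is the saddle point? The calculation gives a barrier of 71.4 kcal/mol in electronic energy at B3LYP-D3/TZVP in the gas phase (above the separate reactants, each as the data set optimised it on its own).

Where does the product lie? The calculation gives a reaction energy in electronic energy at B3LYP-D3/TZVP in the gas phase (between the molecules of the two sides, each as the data set optimised it on its own) that comes to -22.9 kcal/mol.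

And the way back? The calculation gives a reverse barrier in electronic energy at B3LYP-D3/TZVP in the gas phase (above the product as the data set optimised it on its own) that comes to 94.3 kcal/mol.

Now I go item by item. On the breaking bond to H4: the blind forecast of 1.32 Å for C4-H4 at the transition state came out 0.02 Å too long, which counts as a hit. On the forming bond to H4: the forecast of 1.45 Å for C9-H4 came out 0.02 Å too short, which counts as a hit. On the character of the saddle point: the blind forecast that the transition state would be central holds: the transition state is central. On the barrier: the blind forecast of 37.0 kcal/mol for the barrier in electronic energy at B3LYP-D3/TZVP in the gas phase (above the separate reactants, each as the data set optimised it on its own) came out 34.4 kcal/mol too low.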